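The first thought on seeing this step goes to the one-carbon bridge: `COC(=O)O[C:3]1=[C:5](Cl)[C@@H:6]2CC[C@H:7]1[C:9]2=[O:2]>>COC(=O)O[C:3]1=[CH:7]CC[CH:6]=[C:5]1Cl.[C-:9]#[O+:2]`. C9, double-bonded to O2, spans the two bridgeheads C6 and C7. C3 bears the carbonate group, C5 bears the chlorine, and these two carbons share a double bond. C5 is joined to C6, and C3 is joined to C7. On the right of the arrow, C9 and O2 stand alone as carbon monoxide. C6-C9 and C7-C9 break, C6-C5 and C3-C7 rise to double bonds, C9-O2 rises to a triple bond, and C5-C3 drops to a single bond. As drawn, from left to right, this step is a cheletropic loss of carbon monoxide from a cyclic ketone to a diene.

The forecaster reasoned that the two bonds to C9 would go in one concerted event. It pictured their electrons flowing into new double bonds at C6 and C7. The forecaster argued that the opening of the cage would help the step, and that the new conjugated diene would help it as well. It expected these gains to hold the barrier down. The substituents should bias the two bonds only slightly. The forecaster judged the carbonate oxygen on C3 to be the better donor into the developing diene. The forecaster expected C6-C9 to be somewhat longer than C7-C9 at the transition state, with the electron-withdrawing chlorine close to C6. It expected that asymmetry to be small. The transition state should be central in its geometry, with both bonds moderately stretched.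

The calculation locates a saddle point with a single imaginary frequency of 473i cm-1. C6-C9 makes up 55% of the stretching of the two breaking bonds in the imaginary mode, and C7-C9 makes up 45% of the stretching of the two breaking bonds in the imaginary mode. The bridge starts out with C6-C9 at 1.55 Å at the reactant end of the path and C7-C9 at 1.55 Å. Next comes the saddle point itself. On the chlorine side the optimised structure has C6-C9 at 2.09 Å at the transition state, and the forecast of 2.15 Å for C6-C9 came out 0.06 Å too long, which counts as a hit. Toward the carbonate group lies C7-C9 at 2.12 Å. The forecast of 2.05 Å for C7-C9 came out 0.07 Å too short, which counts as a hit.

How far have these bonds come? Charges are IAO charges and bond orders are Wiberg bond orders in the IAO basis, at B3LYP-D3(BJ)/def2-SVP. The saddle point carries a bond order of 0.40 for C6-C9 at the transition state and a bond order of 0.39 for C7-C9. On average the two breaking bonds stand at 57% of their change in bond order, and the blind forecast that the transition state would be central holds: this is a central transition state. Along the path the bonds change in one stage, and along the path C7-C9 and C6-C9 change together.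

What of the ring and the departing carbonyl? Around the ring the computed structure has a bond order of 1.35 for C6-C5 at the transition state, a bond order of 1.35 for C3-C7 and a bond order of 1.33 for C5-C3. The carbonyl unit shows a bond order of 2.24 for C9-O2. Its carbon appears as C9 with a charge of 0.40 e at the reactant end of the path and as C9 with a charge of 0.19 e at the transition state.

What remains is the energy of the step. The level is ωB97M-V/def2-TZVP//B3LYP-D3(BJ)/def2-SVP in the gas phase and the energies are given in electronic energy, unless something else is named; a barrier is counted from the minimum at the reactant end of the path. For the overall change the calculation has a reaction energy in electronic energy between the minima at the two ends of the path at ωB97M-V/def2-TZVP//B3LYP-D3(BJ)/def2-SVP in the gas phase that comes to 4.1 kcal/mol. Now the climb to the saddle point. Keeping the structures of the saddle point and of the minima on both sides as B3LYP-D3(BJ)/def2-SVP gave them, the barrier in electronic energy above the minimum at the reactant end of the path in the gas phase is 34.7 kcal/mol at B3LYP-D3(BJ)/def2-SVP, 35.2 kcal/mol at M06-2X/6-311+G(d,p), 36.6 kcal/mol at M06-2X/6-31G(d), 41.7 kcal/mol at PBE0-D3(BJ)/def2-SVP and 37.7 kcal/mol at ωB97M-V/def2-TZVP. The blind forecast of 26.0 kcal/mol for the barrier in electronic energy above the minimum at the reactant end of the path at ωB97M-V/def2-TZVP//B3LYP-D3(BJ)/def2-SVP in the gas phase came out 11.7 kcal/mol too low.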